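Student: If I quote a barrier for this allyl ether rearrangement, how much does the number depend on the level I name beside it?

Tutor: Begin with the structure, `C1CC1[c:13]1[cH:5][cH:4][c:2]([O:3][CH2:9][CH:7]=[CH2:11])[cH:8][cH:6]1`. The ring carbon C2 carries the ether oxygen O3, and O3 carries an allyl chain: the methylene C9, then C7, then the terminal alkene carbon C11. Next to C2 stands C4, a ring carbon bearing a hydrogen. Across the ring from C2, C13 holds a cyclopropyl group, which lies away from the atoms that exchange partners. In the product, `C1CC1[C:13]1=[CH:5][C@@H:4]([CH2:11][CH:7]=[CH2:9])[C:2](=[O:3])[CH:8]=[CH:6]1`, the chain is attached by its other end. C4-C11 forms and O3-C9 breaks. C2-O3 rises to a double bond, and so does C9-C7, while C7-C11 drops to a single bond. C4 now bears four substituents, and the ring is drawn as a cyclohexadienone.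

At the saddle point, six of the labelled atoms, namely C2, O3, C9, C7, C11 and C4, make up a ring in a chair shape, and some of the changing bonds, such as C5-C13 and C6-C8, lie outside that ring. The saddle point and the minima on both sides were optimised at B3LYP-D3(BJ)/def2-SVP; each other level is a single point on those geometries.

Two things are open. What does leaving the geometry's own level do to the barrier, and how high is the barrier at each level? A convention comes before any energy: what follows is electronic energy at B3LYP-D3(BJ)/def2-SVP in the gas phase wherever nothing else is named, with each barrier counted from the reactant at its lowest located minimum.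

Take the shifts one level at a time. For the hybrid with the same basis set, in electronic energy in the gas phase, the change from B3LYP-D3(BJ)/def2-SVP to PBE0-D3(BJ)/def2-SVP//B3LYP-D3(BJ)/def2-SVP raises the barrier, counted from the reactant at its lowest located minimum, by 3.3 kcal/mol. For the range-separated one, in electronic energy in the gas phase, the change from B3LYP-D3(BJ)/def2-SVP to ωB97X-D/def2-SVP//B3LYP-D3(BJ)/def2-SVP raises the barrier, counted from the reactant at its lowest located minimum, by 8.0 kcal/mol. For the level with the other basis set, in electronic energy in the gas phase, the change from B3LYP-D3(BJ)/def2-SVP to M06-2X/def2-TZVP//B3LYP-D3(BJ)/def2-SVP raises the barrier, counted from the reactant at its lowest located minimum, by 7.2 kcal/mol.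

Now the barriers themselves. The starting value is a 34.0 kcal/mol barrier in electronic energy above the reactant at its lowest located minimum at B3LYP-D3(BJ)/def2-SVP in the gas phase. The calculation then finds a 37.3 kcal/mol barrier in electronic energy above the reactant at its lowest located minimum at PBE0-D3(BJ)/def2-SVP//B3LYP-D3(BJ)/def2-SVP in the gas phase. Next in the same order stands a 42.1 kcal/mol barrier in electronic energy above the reactant at its lowest located minimum at ωB97X-D/def2-SVP//B3LYP-D3(BJ)/def2-SVP in the gas phase. The remaining single point yields a 41.2 kcal/mol barrier in electronic energy above the reactant at its lowest located minimum at M06-2X/def2-TZVP//B3LYP-D3(BJ)/def2-SVP in the gas phase.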